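Let us begin with what stands on the board: `C[C:2]#[N+:8][CH2-:1].CCC[C:6](C)=[CH2:7]>>CCC[C@@:6]1(C)[CH2:1][N:8]=[C:2](C)[CH2:7]1`. On the left, C1 is a methylene end with the formal negative charge, and it is bonded to N8, which bears the formal positive charge. On the other side of N8 sits C2, which carries a methyl group. In the partner `[CH2:7]=[C:6](C)CCC`, C6 carries a methyl group and a propyl chain, while C7 is a methylene end with no substituent beyond its two hydrogens. The two alkene carbons therefore carry different groups.

Now we follow the labels across the arrow. C2-C7 forms, and C1-C6 forms: two new bonds, each joining one partner to the other. C7-C6 drops to a single bond. The product is a five-membered ring of C1, N8, C2, C7 and C6, with a double bond between N8 and C2, and C6 now has four carbon neighbours.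

The step drawn here, read from left to right, is a 1,3-dipolar cycloaddition of a nitrile ylide to an alkene.

We have one saddle point to talk about. It and the minima on both sides were optimised at B3LYP-D3(BJ)/def2-SVP, and every other level we discuss is a single point on those geometries. Two questions go on the board. What does leaving the geometry's own level do to the barrier? And how high is the barrier at each level?

Here the level is B3LYP-D3(BJ)/def2-SVP in the gas phase, energies are told in electronic energy and a barrier is measured from the separated molecules, save where something else is named.

We start a column of shifts and take the levels one after another. With B3LYP-D3(BJ)/def2-SVP as the reference, M06-2X/def2-TZVP//B3LYP-D3(BJ)/def2-SVP gives a barrier, counted from the separated molecules, that is 3.2 kcal/mol higher, in electronic energy in the gas phase. Our second entry concerns another level: with B3LYP-D3(BJ)/def2-SVP as the reference, PBE0-D3(BJ)/def2-SVP//B3LYP-D3(BJ)/def2-SVP moves the barrier, counted from the separated molecules, by no more than 0.9 kcal/mol, in electronic energy in the gas phase: the two values count as about the same. The third entry completes the column: with B3LYP-D3(BJ)/def2-SVP as the reference, ωB97X-D/def2-SVP//B3LYP-D3(BJ)/def2-SVP gives a barrier, counted from the separated molecules, that is 2.2 kcal/mol higher, in electronic energy in the gas phase.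

Now we turn to the heights themselves, in the same order, beginning at the geometry's own level, where the calculation has a 6.8 kcal/mol barrier in electronic energy above the separated molecules at B3LYP-D3(BJ)/def2-SVP in the gas phase. The next line of our new column holds a 10.0 kcal/mol barrier in electronic energy above the separated molecules at M06-2X/def2-TZVP//B3LYP-D3(BJ)/def2-SVP in the gas phase. The line after that holds a 5.9 kcal/mol barrier in electronic energy above the separated molecules at PBE0-D3(BJ)/def2-SVP//B3LYP-D3(BJ)/def2-SVP in the gas phase. The closing line holds a 9.0 kcal/mol barrier in electronic energy above the separated molecules at ωB97X-D/def2-SVP//B3LYP-D3(BJ)/def2-SVP in the gas phase.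

One more question remains: what separates the two molecules on the left from the five-membered ring on the right? At the geometry's own level we write a reaction energy of -69.9 kcal/mol in electronic energy between the separate, relaxed molecules of the two sides at B3LYP-D3(BJ)/def2-SVP in the gas phase. The second line carries a reaction energy of -73.0 kcal/mol in electronic energy between the separate, relaxed molecules of the two sides at M06-2X/def2-TZVP//B3LYP-D3(BJ)/def2-SVP in the gas phase. The third line carries a reaction energy of -80.1 kcal/mol in electronic energy between the separate, relaxed molecules of the two sides at PBE0-D3(BJ)/def2-SVP//B3LYP-D3(BJ)/def2-SVP in the gas phase. The column closes with a reaction energy of -79.4 kcal/mol in electronic energy between the separate, relaxed molecules of the two sides at ωB97X-D/def2-SVP//B3LYP-D3(BJ)/def2-SVP in the gas phase.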